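Groups on the reacting atoms first, straight off the drawing: `CC[C:9](CC)=[C:7]=O.FC(F)(F)[C:2]#[CH:5]>>CC[C:9]1(CC)[C:7](=O)[C:2](C(F)(F)F)=[CH:5]1`. C9 carries two ethyl groups, C7 carries the oxygen, C2 carries a trifluoromethyl group, and C5 carries one hydrogen.

As drawn, from left to right, this step is a [2+2] cycloaddition of a ketene with an alkyne to a cyclobutenone.

On the left stand two molecules. `CC[C:9](=[C:7]=O)CC` is the ketene: C9 is double-bonded to C7, and C7 is double-bonded to the oxygen, two double bonds meeting at one carbon. `[CH:5]#[C:2]C(F)(F)F` is the alkyne, with C2 and C5 joined by a triple bond. On the right stands one molecule, `CCC1(CC)C=C(C(F)(F)F)C1=O`, the cyclobutenone, built on a four-membered all-carbon ring.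

Two bonds are new on the product side. C9-C5 forms, joining the ethyl-bearing ketene carbon to the hydrogen-bearing alkyne carbon. C7-C2 forms, joining the carbon that bears the oxygen to the alkyne carbon that bears the trifluoromethyl group. No bond is gone outright. C9-C7 drops to a single bond, and C2-C5 goes from triple to double, the one carbon-carbon double bond in the ring. C9 now has four carbon neighbours, and C2 is an alkene carbon directly bonded to the carbonyl carbon C7.

By reaction energy is meant the difference between the separate, relaxed molecules of the two sides; one set of geometries, optimised at B3LYP-D3(BJ)/def2-SVP, serves both levels; the comparison is of electronic energies in the gas phase.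

This step's reaction energy is -50.3 kcal/mol at B3LYP-D3(BJ)/def2-SVP and -42.4 kcal/mol at B3LYP-D3(BJ)/def2-TZVP; the shift is +7.9 kcal/mol.

Over 108 counted steps of this class, the median shift is +7.3 kcal/mol and eight of ten fall between +6.0 kcal/mol and +9.0 kcal/mol; this step is among those counted and lies inside that span.

With a further step of this class in hand, the reaction energy at B3LYP-D3(BJ)/def2-TZVP is estimated as the one at B3LYP-D3(BJ)/def2-SVP plus 7.3 kcal/mol; 1.7 kcal/mol is the margin (how far that span reaches from its median); the margin tells how well the one level can stand in for the other in this class, not how accurate either is.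

Worked on this step, -50.3 kcal/mol plus 7.3 kcal/mol makes -43.0 kcal/mol; at B3LYP-D3(BJ)/def2-TZVP the calculation gives -42.4 kcal/mol; the difference, 0.6 kcal/mol, is inside the margin; if the 7.3 kcal/mol is left out, the gap comes to 7.9 kcal/mol.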